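Bonds to account for in `c1cccc(c1)-n1c(Oc2ccc(cc2)Cl)c(c(C)n1)[CH:11]=[O:10].C1OC[CH:6]=[C:9]([N:5]2[C@@H](CCC2)[C:4]([OH:3])=O)C1>>[OH:10][C@H:11](c1c(n(nc1C)-c1ccccc1)Oc1ccc(Cl)cc1)[C@H:6]1/[C:9](=[N+:5]2/[C@@H](CCC2)[C:4]([O-:3])=O)CCOC1`: C11-C6 forms, O10-H3 forms and H3-O3 breaks. C11 is the aldehyde carbon of the substrate, C6 is the enamine carbon of the pyranone proline enamine, and H3 is the acid hydrogen of its carboxylic acid group. C9-C6 becomes a single bond, N5-C9 becomes double and C11-O10 becomes single. As drawn, the product carries a formal plus charge on N5 and a formal minus charge on O3, with a new hydroxyl group on C11. What happens here is an addition of a proline enamine to an aldehyde.

Questions for this saddle point: how high is the barrier? What happens to that number when the kind of energy changes? And what happens when the count begins somewhere else?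

Convention, written down once: the zero is the isolated molecules, with gas-phase electronic energy, save where noted. The geometries and energies come from OrbMol v2, a neural network potential. On that footing this step has a 3.3 kcal/mol barrier, in electronic energy, above the separated molecules. The path was traced from one starting conformer.

Next kind of energy: free energy, with the low modes after Grimme. In that treatment each vibration's entropy lies between that of a harmonic oscillator and that of a free rotor, the softer the vibration the closer to the rotor, while zero-point energy and enthalpy stay harmonic. The step then carries a 20.3 kcal/mol barrier, in free energy (298 K and 1 atm, low modes after Grimme), above the isolated molecules. The barrier counted from the isolated molecules goes up by 17.0 kcal/mol once free energy takes the place of electronic energy.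

From where is the barrier counted? The same saddle point also carries a 19.0 kcal/mol barrier, in electronic energy, above the partners' complex. The electronic barrier is 15.7 kcal/mol higher from the complex of the two partners than from the isolated molecules. Beside it stands a 19.9 kcal/mol barrier, in free energy, above the partners' complex.

And the product? This step has a reaction energy of 6.9 kcal/mol, in electronic energy, between the minima at either end (the zero here is the complex, not the separated molecules). The potential imitates ωB97M-V in def2-TZVPD. The energy of the saddle point was lowered by three tenths of a kcal/mol, to match DFT on like steps. The electronic energies hold no zero-point energy, while a hydrogen moves in this step.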